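`N([N:9]=[CH2:8])[CH3:1]`

Four atoms make up the ring in which the bonds change at the saddle point: C1, H1, N9 and the unlabelled nitrogen that joins C1 to N9. The starting molecule is `C=NNC`, with labels `N([N:9]=[CH2:8])[CH3:1]`. H1 sits on the methyl carbon C1, and N9 is doubly bonded to the methylene carbon C8.

What has to happen to reach `[NH+]([NH:9][CH2-:8])=[CH2:1]`? C1-H1 breaks and N9-H1 forms, so the hydrogen passes across the nitrogen that lies between its old and its new partner. As drawn, C8-N9 drops to a single bond. In the product the central nitrogen carries a formal positive charge and a double bond to C1, while C8 carries a formal negative charge. The atoms are the same on both sides; the whole step is `N([N:9]=[CH2:8])[CH3:1]>>[NH+]([NH:9][CH2-:8])=[CH2:1]`.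

How high is the saddle point of this hydrogen shift, and where does the charged product lie against the neutral starting molecule? An energy needs its convention, and what follows is electronic energy at B3LYP-D3(BJ)/def2-SVP in the gas phase wherever nothing else is named, with each barrier counted from the minimum at the reactant end of the path. For the climb the calculation gives a barrier in electronic energy above the minimum at the reactant end of the path at B3LYP-D3(BJ)/def2-SVP in the gas phase that comes to 70.7 kcal/mol. For the change from one end to the other it gives a reaction energy in electronic energy between the minima at the two ends of the path at B3LYP-D3(BJ)/def2-SVP in the gas phase that comes to 64.8 kcal/mol.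

Which numbers come out when single points at other levels are taken on the same optimised structures? By its name, the nearest level is the same one with the dispersion term left off. There the calculation gives a barrier in electronic energy above the minimum at the reactant end of the path at B3LYP/def2-SVP//B3LYP-D3(BJ)/def2-SVP in the gas phase that comes to 71.1 kcal/mol. Set against the geometry's own level, in electronic energy in the gas phase, the change from B3LYP-D3(BJ)/def2-SVP to B3LYP/def2-SVP//B3LYP-D3(BJ)/def2-SVP moves the barrier, counted from the minimum at the reactant end of the path, by 0.4 kcal/mol, which counts as about the same. The accompanying single points yield a reaction energy in electronic energy between the minima at the two ends of the path at B3LYP/def2-SVP//B3LYP-D3(BJ)/def2-SVP in the gas phase that comes to 65.0 kcal/mol.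

What does the remaining level give, whose name differs in both of its parts? For the climb the calculation gives a barrier in electronic energy above the minimum at the reactant end of the path at ωB97M-V/def2-TZVP//B3LYP-D3(BJ)/def2-SVP in the gas phase that comes to 74.9 kcal/mol. For the ends of the path it gives a reaction energy in electronic energy between the minima at the two ends of the path at ωB97M-V/def2-TZVP//B3LYP-D3(BJ)/def2-SVP in the gas phase that comes to 72.7 kcal/mol. How does the climb stand against the level of the geometry? The calculation finds that, in electronic energy in the gas phase, the change from B3LYP-D3(BJ)/def2-SVP to ωB97M-V/def2-TZVP//B3LYP-D3(BJ)/def2-SVP raises the barrier, counted from the minimum at the reactant end of the path, by 4.2 kcal/mol.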